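Two bonds have to be made in `c1ccc([C:4]#[N+:6][S-:2])cc1.c1cncc([C:1]#[CH:3])c1>>c1ccc(-[c:4]2[n:6][s:2][c:1](-c3cccnc3)[cH:3]2)cc1`: C4-C3 and S2-C1. Nothing is drawn as breaking outright. C4, which carries the phenyl ring, joins C3, the alkyne carbon that bears hydrogen. S2 joins C1, the alkyne carbon that carries the pyridine ring.

Which atoms make up the new ring? C4, N6, S2, C1 and C3 form a ring of five atoms in the product, with the phenyl ring on C4 and the pyridine ring on C1. C4-N6 and C3-C1 are drawn as triple bonds on the left, and both stand inside the ring on the right.

As drawn, from left to right, this step is a 1,3-dipolar cycloaddition of a nitrile sulfide to an alkyne.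

Where do the structures come from? The saddle point and the minima on both sides were optimised at B3LYP-D3(BJ)/def2-SVP, in the gas phase. Every other level named here is a single point on those structures.

How high is the barrier at the level of the geometry, and how high at each of the others? The setting, unless another is named: electronic energy, B3LYP-D3(BJ)/def2-SVP, the gas phase, with a barrier measured from the separated molecules. The saddle point of this step stands at a 6.5 kcal/mol barrier above the separated molecules, in electronic energy at B3LYP-D3(BJ)/def2-SVP in the gas phase.

The single point that changes the basis set alone gives an 8.9 kcal/mol barrier above the separated molecules, in electronic energy at B3LYP-D3(BJ)/def2-TZVP//B3LYP-D3(BJ)/def2-SVP in the gas phase. Next in the same family of names comes a 14.1 kcal/mol barrier above the separated molecules, in electronic energy at B3LYP/6-31G(d)//B3LYP-D3(BJ)/def2-SVP in the gas phase. Another functional, with the basis set of that first single point, brings an 8.1 kcal/mol barrier above the separated molecules, in electronic energy at PBE0-D3(BJ)/def2-TZVP//B3LYP-D3(BJ)/def2-SVP in the gas phase. A further name yields a 13.0 kcal/mol barrier above the separated molecules, in electronic energy at M06-2X/def2-TZVP//B3LYP-D3(BJ)/def2-SVP in the gas phase. The last single point arrives at a 13.1 kcal/mol barrier above the separated molecules, in electronic energy at ωB97X-D/def2-TZVP//B3LYP-D3(BJ)/def2-SVP in the gas phase.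

What separates the two ends of the step? The calculation places reactants and product at a reaction energy of -80.0 kcal/mol between the separate, relaxed molecules of the two sides, in electronic energy at B3LYP-D3(BJ)/def2-SVP in the gas phase. The change of basis set alone brings a reaction energy of -77.0 kcal/mol between the separate, relaxed molecules of the two sides, in electronic energy at B3LYP-D3(BJ)/def2-TZVP//B3LYP-D3(BJ)/def2-SVP in the gas phase. Next stands a reaction energy of -71.8 kcal/mol between the separate, relaxed molecules of the two sides, in electronic energy at B3LYP/6-31G(d)//B3LYP-D3(BJ)/def2-SVP in the gas phase. The three remaining single points, in the same sequence as for the barrier, give a reaction energy of -89.3 kcal/mol between the separate, relaxed molecules of the two sides, in electronic energy at PBE0-D3(BJ)/def2-TZVP//B3LYP-D3(BJ)/def2-SVP in the gas phase, then a reaction energy of -79.2 kcal/mol between the separate, relaxed molecules of the two sides, in electronic energy at M06-2X/def2-TZVP//B3LYP-D3(BJ)/def2-SVP in the gas phase. The last of them comes to a reaction energy of -83.7 kcal/mol between the separate, relaxed molecules of the two sides, in electronic energy at ωB97X-D/def2-TZVP//B3LYP-D3(BJ)/def2-SVP in the gas phase.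

How far does each barrier lie from the one at the level of the geometry? Take the change of basis set: going from B3LYP-D3(BJ)/def2-SVP to B3LYP-D3(BJ)/def2-TZVP//B3LYP-D3(BJ)/def2-SVP, in electronic energy in the gas phase, raises the barrier, counted from the separated molecules, by 2.4 kcal/mol. Within the same family of names, going from B3LYP-D3(BJ)/def2-SVP to B3LYP/6-31G(d)//B3LYP-D3(BJ)/def2-SVP, in electronic energy in the gas phase, raises the barrier, counted from the separated molecules, by 7.6 kcal/mol. Turning to the other functionals, going from B3LYP-D3(BJ)/def2-SVP to PBE0-D3(BJ)/def2-TZVP//B3LYP-D3(BJ)/def2-SVP, in electronic energy in the gas phase, raises the barrier, counted from the separated molecules, by 1.6 kcal/mol. Then going from B3LYP-D3(BJ)/def2-SVP to M06-2X/def2-TZVP//B3LYP-D3(BJ)/def2-SVP, in electronic energy in the gas phase, raises the barrier, counted from the separated molecules, by 6.5 kcal/mol. For the remaining single point, going from B3LYP-D3(BJ)/def2-SVP to ωB97X-D/def2-TZVP//B3LYP-D3(BJ)/def2-SVP, in electronic energy in the gas phase, raises the barrier, counted from the separated molecules, by 6.6 kcal/mol.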